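`[CH2:5]1CN(c2ccc(-c3ccccc3)cc2)C[CH2:2][N:6]1[C:3](=[O:4])[N:1]1CCOCC1`

The carbonyl oxygen O4 and the morpholine nitrogen N1 sit on C3, the piperazine carbons C2 and C5 sit on N6, and that answers your question of what moves: the bond C3-N6 between those two pairs turns. Here is the whole molecule: `[CH2:5]1CN(c2ccc(-c3ccccc3)cc2)C[CH2:2][N:6]1[C:3](=[O:4])[N:1]1CCOCC1`. The step is a turn about the bond from carbon to nitrogen of a urea. Two phenyl rings, joined end to end, hang on the far nitrogen of the piperazine, opposite N6, and the morpholine ring hangs on C3 through N1. The neural network potential OrbMol v2 supplied both energies and geometries. Now to what the drawing leaves open. Which ring carbon faces O4, and does the turn trade one for the other? At the start C2 stands on the side of O4, and at the end C5 does. The drawing makes C2 and C5 equivalent: the two ends differ only in how the rest is folded. How far does each ring carbon travel around the bond? The torsion angle O4-C3-N6-C5 runs from about 140° at the start to 62° at the saddle and to about 5° at the end. The torsion O4-C3-N6-C2 moves from about 0° at the start to -63° at the transition state and to about -145° at the end. And where do the pair stand halfway? At the transition state C2 and C5 straddle the carbonyl plane and lean toward O4. What happens to the turning bond and to the bonds beside it on C3? C3-N6 goes from 1.39 Å through 1.44 Å in the transition state to 1.38 Å. C3-N1 moves from 1.37 Å at the start to 1.35 Å in the transition structure and to 1.38 Å at the end. C3-O4 is 1.22 Å at all three points. Does N6 fold as it goes? The total of the bond angles around N6 is 349° at the start, about 335° in the transition state and 351° at the end. The potential was fitted to ωB97M-V with def2-TZVPD. What, then, does the whole turn cost? The zero is the starting form, in gas-phase electronic energy. The forward turn climbs a 7.6 kcal/mol barrier. One initial conformer lies behind the barrier. Counted from the start, the final form is 1.0 kcal/mol higher, leaving a barrier of 6.6 kcal/mol for the way back. Is there another route around the bond? Only one of the two ways over the top was calculated.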